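Two bonds have to be made in `C/[N:4]=[N+:8](\C)[N-:1]C(=O)C(F)(F)F.C1CC1[CH:2]=[CH2:7]>>C[N:4]1[N:8](C)[N:1](C(=O)C(F)(F)F)[CH2:7][C@H:2]1C1CC1`, N4-C2 and N1-C7, and none is broken outright. N4-N8 drops to a single bond, and C2-C7 drops to a single bond. The molecule on the left is a chain of three nitrogens: N4 carries a methyl group and is double-bonded to N8, N8 carries another methyl group and the formal positive charge, and N1 carries the formal negative charge and the trifluoroacetyl group. The other molecule is a plain alkene with a cyclopropane ring on it: C2 is the inner carbon, bonded to that three-membered ring, and C7 is the methylene end.

The two end nitrogens of the chain are the ones that pick up carbon. N4 bonds to C2, the carbon that bears the cyclopropane ring, and N1 bonds to the methylene carbon C7. N8 in the middle makes no new bond to carbon. The product is a five-membered ring, running N4, N8, N1, C7, C2 and back to N4. Every ring nitrogen keeps its group: methyl on N4, methyl on N8, trifluoroacetyl on N1. C2 is now a stereocentre, holding one hydrogen and the untouched cyclopropane ring, and C7 is a ring methylene. The formal charges of the chain are gone in the product as drawn, and N8, double-bonded at the start, now has three single bonds.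

The step passes through one saddle point, and that transition state has the endo shape. What a chemist wants from all this is how high that pass stands.

Energies are electronic, at B3LYP-D3(BJ)/def2-SVP; the barrier is counted from the complex of the two partners; each number in a solvent rests on single points at the gas-phase geometries and is set against the gas phase; 0.5 kcal/mol or less counts as about the same. For this step the calculation finds a barrier of 11.5 kcal/mol in the gas phase. Acetonitrile raises the barrier by 3.5 kcal/mol in the conductor-like model and raises it by 3.6 kcal/mol in SMD. Toluene raises the barrier by 1.8 kcal/mol in the conductor-like model and raises it by 1.1 kcal/mol in SMD. Acetonitrile leaves the barrier 1.7 kcal/mol above where toluene leaves it, both in the conductor-like model. By charge is meant the IAO charge. The labelled atoms are N1, N4 and N8 of the three-nitrogen chain and C2 and C7 of the alkene, and at them N4-C2 and N1-C7 form, and N4-N8 and C2-C7 each drops to a single bond. At the transition state the labelled atoms bear 0.31 e less charge, signs aside, than at the reactant end of the path. In every 100 steps computed alike whose labelled atoms bear over 0.10 e less charge, signs aside, at the transition state, acetonitrile in the conductor-like model lowers the barrier in 31, raises it in 34 and leaves it about the same in 35: this step belongs to the 34 with the higher barrier; in SMD acetonitrile raises this step's barrier.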